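`C[S@:2](=[O:6])[C@@H:9]1C(=O)CCC[CH2:8]1>>C[S:2][OH:6].O=C1CCC[CH:8]=[CH:9]1`

`C[S@:2](=[O:6])[CH2:9][CH2:8]C(F)(F)F>>C[S:2][OH:6].FC(F)(F)[CH:8]=[CH2:9]`

Read from left to right, both reactions drawn here are of one class: each is a sulfoxide syn elimination.

Both reactions start from a methyl sulfoxide: S2 carries a methyl group, the oxygen O6 and the carbon C9, and C9 is bonded to C8, which bears the hydrogen H8. In both, H8-O6 forms, H8-C8 breaks, C9-S2 breaks, S2-O6 drops to a single bond, and C8-C9 rises to a double bond. Both also give the same sulfur product, methanesulfenic acid, in which S2 keeps its methyl group and O6 carries the former H8. The one change from member to member is the group on S2. In the 2-oxocyclohexyl member, this group is a six-membered ketone ring that contains both C9 and C8 as neighbouring ring atoms. The carbonyl group stands on C9, an atom that loses a bond, and the rest of the ring links its carbonyl carbon back to C8. In the 3,3,3-trifluoropropyl member, the group is an open chain: C9 is a methylene carbon, and the trifluoromethyl group stands on C8, also an atom that loses a bond. The 2-oxocyclohexyl member gives a cyclic enone, with C8 and C9 as its alkene carbons. The 3,3,3-trifluoropropyl member gives a terminal alkene, with C9 as its methylene end.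

No structure is optimised anew in the solvent model: the geometries are the gas-phase ones; the barriers are given in electronic energy, all of them at B3LYP-D3(BJ)/def2-SVP; the zero of both barriers is the reactant at its lowest located minimum; no lower barrier is named where the two lie within 1.0 kcal/mol. The barriers in the gas phase are 18.2 kcal/mol for the 2-oxocyclohexyl member and 22.9 kcal/mol for the 3,3,3-trifluoropropyl member; between the two lies a gap of 4.7 kcal/mol, the 2-oxocyclohexyl member being the lower. The 2-oxocyclohexyl member's barrier stands at 19.6 kcal/mol and the 3,3,3-trifluoropropyl member's at 24.1 kcal/mol in a conductor-like polarizable continuum model of toluene; between the two lies a gap of 4.5 kcal/mol, the 2-oxocyclohexyl member being the lower. Going from the gas phase to the conductor-like model of toluene, the barrier of the 2-oxocyclohexyl member moves by +1.4 kcal/mol, that of the 3,3,3-trifluoropropyl member by +1.2 kcal/mol; the 3,3,3-trifluoropropyl member's barrier less the 2-oxocyclohexyl member's makes a gap of +4.7 kcal/mol before the change and of +4.5 kcal/mol after, a move of 0.2 kcal/mol. Among 74 counted pairs that 69 reactions of the class form, a barrier's move has a median size of 1.0 kcal/mol, a gap's move one of 0.3 kcal/mol, and eight of ten gaps move by no more than 0.8 kcal/mol; where the gap is called in the gas phase, in 59 pairs, the order holds in the conductor-like model of toluene in 54, turns in none and is too close to call in 5; this pair is among those counted. Turning to a further pair of the class, what the gap is in the gas phase serves as the estimate in the conductor-like model of toluene, and eight of ten stay within 0.8 kcal/mol of that; against a gap's 0.3 kcal/mol, a barrier's own median move is 1.0 kcal/mol: twice as much or more; these numbers are on the change of medium alone, not on how true the continuum model is. This pair's gap moves by 0.2 kcal/mol, within the allowance of 0.8 kcal/mol; and the order stands: the lower barrier is the 2-oxocyclohexyl member's in the gas phase and in the conductor-like model of toluene.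

How often such an estimate holds was counted on some computed cases of the class; for further cases it may hold less often.

A basis as small as def2-SVP describes oxidised sulfur poorly. With the geometries unchanged, a better level, ωB97M-V/def2-TZVP, gives gas-phase barriers of 33.3 kcal/mol for the 2-oxocyclohexyl member and 33.9 kcal/mol for the 3,3,3-trifluoropropyl member. By those values the two barriers are too close to rank. In toluene, by the same solvent shifts as above, they become 34.7 kcal/mol for the 2-oxocyclohexyl member and 35.1 kcal/mol for the 3,3,3-trifluoropropyl member, so there the two barriers are too close to rank.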